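The forecaster thought of a single step on first seeing the two structures. Here they are, for you to look at: `Clc1ccc([N:4]=[N+:9]=[N-:5])cc1.C/[CH:6]=[CH:2]\CC#N>>C[C@H:6]1[N:5]=[N:9][N:4](c2ccc(Cl)cc2)[C@H:2]1CC#N`. The step drawn here, read from left to right, is a 1,3-dipolar cycloaddition of an azide to an alkene. Partner A is `[N-:5]=[N+:9]=[N:4]c1ccc(Cl)cc1`, which bears N4, N5 and N9, and partner B is `C/[CH:6]=[CH:2]\CC#N`, which bears C2 and C6.

Take the labels in turn. N4 is the azide nitrogen that bears the chlorophenyl ring, N9 is the middle nitrogen and N5 is the terminal one. On the alkene, C6 bears the methyl group and C2 bears the cyanomethyl group. Two bonds must form, N4-C2 and N5-C6. C2-C6 drops to a single bond, and so does N4-N9. The product ring holds five atoms: N4, N9, N5, C6 and C2.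

What would you reason from there? The forecaster reasoned that both new bonds would form in the same event and that they need not form in step. The forecaster mistook N5 for the more nucleophilic end, which in an azide is the substituted nitrogen, here N4. On that mistaken premise, it expected N4 to be the less ready end, with the chloroaryl group on it and the ring beside it. The forecaster expected N5-C6 to be the shorter of the two forming bonds at the saddle point, with N4-C2 the longer.

And the height of the climb? The forecaster judged the alkene to be unactivated and electron-neutral. It reasoned that the cyano group would act only through induction, since a methylene should insulate it from C2. It expected the chloro substituent to do little beyond a small withdrawing effect. It expected cis substitution on both alkene carbons to raise the barrier compared with a terminal alkene. The forecaster inferred a definite figure for the barrier from this pairing of an aryl azide with a plain alkene.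

What about the look of the saddle point? The forecaster pictured the bonds as only partly formed and the azide as bent part way toward its ring geometry. It concluded that the transition state would sit midway between reactants and product, neither clearly early nor late.

Now open the calculation. Is there an intermediate on the way? The path runs in one stage.

Go to the saddle point and put your ruler on the forming bonds. The optimised structure has N4-C2 measuring 2.18 Å at the transition state. The forecast of 2.28 Å for N4-C2 was 0.10 Å too long, which counts as a hit. At the other end of the azide, the same structure has N5-C6 measuring 2.08 Å. The forecast of 2.13 Å for N5-C6 was 0.05 Å too long, which counts as a hit. N4-C2 at the transition state, 2.18 Å, is longer than N5-C6, 2.08 Å. For scale, set beside these N4-C2 measuring 1.46 Å at the product end of the path and N5-C6 measuring 1.49 Å.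

What does reaching that geometry cost? Energies are given in electronic energy at ωB97X-D/def2-TZVP//B3LYP-D3(BJ)/def2-SVP in the gas phase and a barrier is counted from the separated molecules, unless something else is named. Begin with the price of bending each partner into its saddle-point shape. The electronic distortion energy of partner B at B3LYP-D3(BJ)/def2-SVP in the gas phase, 9.1 kcal/mol, is smaller than that of partner A, 23.1 kcal/mol. Now bring in the attraction between the bent partners. The 23.1 kcal/mol of electronic energy to distort partner A, the 9.1 kcal/mol of electronic energy to distort partner B and the electronic interaction energy of -20.0 kcal/mol between them add up to the barrier of 12.2 kcal/mol in electronic energy above the separated molecules at B3LYP-D3(BJ)/def2-SVP in the gas phase.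

What does the climb come to in the energies of this text? The calculation arrives at a barrier of 21.4 kcal/mol in electronic energy above the separated molecules at ωB97X-D/def2-TZVP//B3LYP-D3(BJ)/def2-SVP in the gas phase. The blind forecast of 22.5 kcal/mol for the barrier in electronic energy above the separated molecules at ωB97X-D/def2-TZVP//B3LYP-D3(BJ)/def2-SVP in the gas phase was 1.1 kcal/mol too high, which counts as a hit. Across the whole step you find a reaction energy of -29.3 kcal/mol in electronic energy between the separate, relaxed molecules of the two sides at ωB97X-D/def2-TZVP//B3LYP-D3(BJ)/def2-SVP in the gas phase.

What of the frontier orbitals? The gap from the HOMO of partner A to the LUMO of partner B at B3LYP-D3(BJ)/def2-SVP, 6.2 eV, and the gap from the HOMO of partner B to the LUMO of partner A at B3LYP-D3(BJ)/def2-SVP, 6.1 eV, are about the same.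

Back to the saddle point, this time with electrons in mind. By bond order is meant the Wiberg bond order in the IAO basis, by charge the IAO charge, at B3LYP-D3(BJ)/def2-SVP. The new bonds show a bond order of 0.31 for N4-C2 at the transition state and a bond order of 0.39 for N5-C6. Inside the partners you find a bond order of 1.38 for N4-N9, a bond order of 1.50 for C2-C6 and a bond order of 2.08 for N5-N9. And does charge pass between the partners? Partner A has taken up 0.08 e of charge at the transition state, and partner B has given up 0.08 e of charge at the transition state.

Last comes the question of how far along the path this point lies. N4-C2 has covered 32% of the way to its product bond order at the transition state, and N5-C6 has covered 40% of the way to its product bond order. The two forming bonds have made 36% of their change in bond order on average. The blind forecast that the transition state would be central does not hold: the saddle point is early.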